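Start with what sits on the reacting atoms in this step, as you read them off the drawing: `[H]/N=[C:8](\N)[N:6](N)N[C:5](C)=[CH2:3]>>[H]/N=[C:8](\N)[CH2:3][C:5]1(C)N[N:6]1N`. The class of this step gathers steps that start from one molecule, drawn from two public data sets and recomputed alike, in each of which, as here, a carbon-carbon bond forms, a carbon-nitrogen bond forms, a carbon-nitrogen bond breaks and a carbon-carbon double bond becomes a single bond. Membership goes by the changing bonds and by which of them share an atom, not by what else the molecule bears; the largest member has 10 non-hydrogen atoms.

What do you see on C8? It carries an imino group and an amino group, and its remaining single bond runs to N6. And N6? Besides C8, it bears an amino group of its own and a nitrogen with one hydrogen, and that nitrogen links it to C5. C5 holds a methyl group and is doubly bonded to C3, a terminal methylene carbon. You are looking at an open chain, with no ring in the reactant.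

Which bonds change? N6-C8 breaks and C8-C3 forms, while N6-C5 forms and C5-C3 drops to a single bond. At the saddle point, the reacting atoms C3, C5, N6 and C8 form a ring of four atoms. What is new in the product? A ring of three atoms appears, made of C5, N6 and the nitrogen with one hydrogen. C5 now bears the methyl group, C3 and both ring nitrogens. N6 bears its amino group and two ring bonds, and C3 is a methylene group between C5 and C8, which has its imino and amino groups.

Electronic energies in the gas phase, barriers from the minimum at the reactant end of the path; both levels on geometries from B3LYP-D3(BJ)/def2-SVP. The barrier of this step: 84.3 kcal/mol at B3LYP/def2-SVP; 82.7 kcal/mol at B3LYP-D3(BJ)/def2-SVP; the move, -1.6 kcal/mol. Eight of ten of the 182 steps of its class computed alike show a move between -1.8 kcal/mol and +0.2 kcal/mol, with a median of -0.7 kcal/mol: this step lies inside that span. The class's median move, -0.7 kcal/mol, is smaller than the allowance, so it is the allowance that counts; for a next step of this class computed alike, add the class's median to its barrier at B3LYP/def2-SVP and allow 1.1 kcal/mol either way for the barrier at B3LYP-D3(BJ)/def2-SVP: of the steps counted, eight of ten or more bear that out. Taken as it is, this step's barrier at B3LYP/def2-SVP misses the one at B3LYP-D3(BJ)/def2-SVP by 1.6 kcal/mol; the sum with the median, 83.6 kcal/mol, is 0.9 kcal/mol off, within the allowance. This step is itself among the 182 steps counted.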